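For the step `C[N+:3](C)([O-:6])[CH2:8]/[CH:9]=[CH:1]/c1ccccn1>>C[N:3](C)[O:6][C@H:1](c1ccccn1)[CH:9]=[CH2:8]`, which bonds change between the labelled atoms, and what barrier does the step carry? C1-O6 has to be made and C8-N3 has to be broken. As drawn, from left to right, this step is a [2,3]-Meisenheimer rearrangement of an allylic amine oxide. The reactant is a neutral molecule with two formal charges: N3 bears the positive one and O6, bonded to it, the negative one. Besides O6, N3 carries two methyl groups and the methylene carbon C8. C8 is bonded to C9, and C9 is joined by a double bond to C1, drawn trans, with C8 and the pyridine ring on opposite sides of it. C1 bears one hydrogen and the pyridine ring, attached through the ring carbon next to the ring nitrogen. The reacting atoms make up an open chain, O6, N3, C8, C9, C1, whose two ends become bonded. C1-C9 drops to a single bond and C9-C8 rises to a double bond. In the product `[CH2:8]=[CH:9][C@H:1]([O:6][N:3](C)C)c1ccccn1`, C1 is a stereocentre bearing O6, a hydrogen, the pyridine ring and a vinyl group made of C9 and C8, with C8 as its terminal methylene, and N3 is a neutral amine nitrogen bearing two methyl groups and O6. In the steps of this class one molecule passes through the saddle point; either barrier is a height above the reactant at its lowest located minimum; energies, harmonic frequencies and geometries are from B3LYP-D3(BJ)/def2-SVP, the gas ideal, 1 atm, 298.15 K. To reach a free energy of activation the electronic barrier is corrected for zero-point energy, for thermal enthalpy and, through minus the temperature times its change, for entropy. In electronic energy the barrier is 9.4 kcal/mol, in free energy 8.1 kcal/mol: this step's correction comes to -1.3 kcal/mol. The median of the corrections over 91 counted steps of this class is -1.2 kcal/mol; between -2.1 kcal/mol and -0.3 kcal/mol lie four of five; the step told here lies inside that range. With 1.2 kcal/mol taken off, the electronic barrier met the barrier in free energy within 0.9 kcal/mol in at least four of five counted steps; the same serves for a further step of the class. On this step the rule predicts 8.2 kcal/mol, the calculation finds 8.1 kcal/mol, 0.1 kcal/mol away, inside the margin.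

How often such an estimate holds was counted on some computed cases of the class; for further cases it may hold less often.

On the same geometries the more reliable ωB97M-V/def2-TZVP gives this step an electronic barrier of 21.1 kcal/mol.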